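`C[S@:1]([CH2:3][C:4](C=O)=[CH2:8])=[O:9]>>C[S:1][O:9][CH2:8][C:4](C=O)=[CH2:3]`

`C[S@:1]([CH2:3][C:4](c1cccc([N+](=O)[O-])c1)=[CH2:8])=[O:9]>>C[S:1][O:9][CH2:8][C:4](c1cccc([N+](=O)[O-])c1)=[CH2:3]`

The pair shown is made of two reactions of a single class: each time, from left to right as drawn, a [2,3]-sigmatropic rearrangement of an allylic sulfoxide or selenoxide (the Mislow-Evans type).

Common to both reactions is the labelled frame: the sulfur S1 with its methyl group and its oxygen O9, and the three carbons C3, C4 and C8. On the left-hand side of the formyl member and of the 3-nitrophenyl member stands an allylic sulfoxide. There, S1 carries a double bond to O9 and a single bond to the methylene carbon C3; C3 is joined to C4, and C4 is joined by a double bond to the terminal methylene carbon C8. On the right-hand side of each stands an isomer of that molecule, in which S1 and C8 are linked through O9 and C3 is the terminal methylene carbon of the double bond.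

The right-hand side has the new bond C8-O9, and C3-S1 is lost. C4-C3 rises to a double bond, C8-C4 drops to a single bond, and S1-O9 drops to a single bond. These changes are the same in both members.

The one group that is changed stands on C4, on each side of each reaction. It is therefore on an atom whose bonds change, and next to C3 and C8. In the formyl member, the carbonyl carbon of the group is bonded directly to C4. In the 3-nitrophenyl member, one carbon of the six-membered ring is bonded to C4, and the nitro group stands meta to that carbon, further off from C3, C4 and C8.

A difference of 1.0 kcal/mol or less is too close to call; above that, the lower reaction energy is the more negative or less positive one; both reaction energies are defined alike: the difference between the reactant and the product, each at its lowest located minimum, with the left-hand side subtracted; only the level changes; the reaction energies stay electronic and in the gas phase; the same structures, those optimised at B3LYP-D3(BJ)/def2-SVP, are used at both levels.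

At M06-2X/def2-TZVP, 1.6 kcal/mol is computed as the reaction energy of the formyl member, -1.6 kcal/mol as that of the 3-nitrophenyl member: the 3-nitrophenyl member is lower in reaction energy by 3.2 kcal/mol.

For the reaction energy at ωB97M-V/def2-TZVP the calculation returns 3.5 kcal/mol for the formyl member and 0.9 kcal/mol for the 3-nitrophenyl member; the 3-nitrophenyl member's reaction energy is the lower of the two, by 2.6 kcal/mol.

The 3-nitrophenyl member's reaction energy less the formyl member's equals the energy of an exchange on paper, in which the 3-nitrophenyl member's reaction runs forwards and the formyl member's backwards.

From M06-2X/def2-TZVP to ωB97M-V/def2-TZVP, +1.9 kcal/mol is the shift of the formyl member's reaction energy and +2.5 kcal/mol that of the 3-nitrophenyl member's; the difference was -3.2 kcal/mol and becomes -2.6 kcal/mol: a change of 0.6 kcal/mol.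

In this class, where 155 pairs of 130 reactions are counted, by size, reaction energies shift by 1.7 kcal/mol in the median and differences change by 0.3 kcal/mol; eight in ten differences change by no more than 0.5 kcal/mol; a lower member is named at M06-2X/def2-TZVP in 96 pairs; at ωB97M-V/def2-TZVP that member stays lower in 83, gives way in none, and the call is too close in 13; this pair was itself counted for the class.

If a further pair from the class is to be judged, no correction is applied: the difference at M06-2X/def2-TZVP is taken over at ωB97M-V/def2-TZVP, and eight times out of ten that misses by 0.5 kcal/mol or less; in 83 of the 96 ranked pairs the lower member stays the same; a difference changes by 0.3 kcal/mol in the median, a reaction energy on its own shifts by 1.7 kcal/mol: at least twice as much; what is measured is the change of level, not the error of either level.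

In this pair the difference changes by 0.6 kcal/mol, outside the rule's 0.5 kcal/mol; the ranking is the same both times: the 3-nitrophenyl member lies lower at M06-2X/def2-TZVP and at ωB97M-V/def2-TZVP.

How often such an estimate holds was counted on some computed cases of the class; for further cases it may hold less often.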